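Here are the bonds that have to be made and broken in `C[N:8](C)[CH:3](C)[CH2:1][O:5]N>>C[N:8](C)[CH2:1][CH:3](C)[O:5]N`: C1-N8 forms, C3-O5 forms, C1-O5 breaks and C3-N8 breaks. A carbon-nitrogen bond forms, a carbon-oxygen bond forms, a carbon-nitrogen bond breaks and a carbon-oxygen bond breaks: this step and the other members of its class, steps that start from one molecule, taken from two public data sets and computed anew, share this pattern of bonds. For the class it counts which bonds change and which of them share an atom, nothing else in the molecule; no member has more than 10 non-hydrogen atoms. What is the reactant? It is a chain of three carbons with a nitrogen group and an oxygen group on neighbouring carbons. C1 is a methylene carbon: it carries two hydrogens and O5, and it is joined to C3. C3 is a methine carbon: it carries one hydrogen, a methyl group and N8. What sits on N8? Two methyl groups, and with C3 that gives N8 three carbons, a tertiary amine nitrogen. And what sits on O5? A terminal amino nitrogen with two hydrogens, the partner of C1 on the oxygen. Neither molecule carries a formal charge. Which atoms do the reacting? Four of them: C1, C3, N8 and O5. At the saddle point these reacting atoms form a ring of four atoms. What is new in the product? The methylene carbon C1 now bears the dimethylamino group through N8, and the methine carbon C3 bears the aminooxy group through O5. On geometries from B3LYP-D3(BJ)/def2-SVP throughout: electronic energies in the gas phase, with barriers from the minimum at the reactant end of the path. 78.9 kcal/mol at B3LYP/def2-SVP, 78.5 kcal/mol at B3LYP-D3(BJ)/def2-SVP: this step's barrier moves by -0.4 kcal/mol between the two. The 107 steps of its class computed alike show -0.2 kcal/mol in the median for that change, eight of ten between -0.8 kcal/mol and +0.3 kcal/mol: this step lies inside that span. A small median move, -0.2 kcal/mol: the allowance is what to mind; take the barrier at B3LYP/def2-SVP of a next step computed alike and add the median of its class; the barrier at B3LYP-D3(BJ)/def2-SVP should lie within 0.6 kcal/mol of that: the sum lay that near in eight of ten or more of the steps counted. If nothing is added, this step's barrier at B3LYP/def2-SVP is 0.4 kcal/mol off the one at B3LYP-D3(BJ)/def2-SVP; adding the median gives 78.7 kcal/mol and leaves 0.2 kcal/mol: within the allowance. This step belongs to the 107 steps counted.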